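Let us begin with what the forecaster could see, and what it could not. It had the structures, the bonds that change, the level, the medium and the question. It had no number from the calculation. You get the same view now: `N#C[C:10]1=[C:1](C#N)[C@@:7]2(C3OCCO3)[CH:9]=[CH:5][C@@H:4]1[CH2:2][CH2:6]2>>N#C[c:10]1[c:1](C#N)[c:7](C2OCCO2)[cH:9][cH:5][cH:4]1.[CH2:2]=[CH2:6]`.

Read the left side with me. C7 and C4 are the bridgeheads, and three bridges join them. C1 and C10 form one bridge, doubly bonded to each other, each with a cyano group. C9 and C5 form the second, also doubly bonded. C6 and C2 form the third, and that pair is saturated. C7 also carries the dioxolane ring, and C4 carries a hydrogen. What has to happen on the way to the right side? C7-C6 and C4-C2 break, C2-C6 rises to a double bond, and that pair of carbons leaves as a small molecule of its own. The atoms C7, C1, C10, C4, C5 and C9 stay behind as the new ring.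

The step drawn here, read from left to right, is a retro-Diels-Alder loss of an alkene from a bicyclooctadiene to an arene.

So how would you reason from here, with nothing but the drawing? The forecaster reasoned that forming an arene that carries two conjugated cyano groups should make the step strongly exothermic. It expected such a step to have an early transition state. Next it asked how the two ends of the departing unit should differ. The forecaster argued that radical-like character at quaternary C7 would be better stabilised, by the extra substituent and, mistakenly, by conjugation into C1 (such a radical spreads onto C10 rather than C1, and one at C4 would be just as conjugated). C7-C6 should therefore stretch noticeably further than C4-C2. For the barrier, the forecaster thought that the cyano groups and the substituent at C7 should bring it somewhat below that of the unsubstituted parent.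

Now open the calculation, and take the two breaking bonds. You begin with C7-C6 at 1.57 Å at the reactant end of the path and C4-C2 at 1.57 Å. Go to the saddle point, which has C7-C6 at 2.13 Å at the transition state. The forecast of 2.30 Å for C7-C6 came out 0.17 Å too long. Its other breaking bond is C4-C2 at 2.11 Å. The forecast of 2.15 Å for C4-C2 came out 0.04 Å too long, which counts as a hit. Set side by side, C7-C6 at the transition state, 2.13 Å, and C4-C2, 2.11 Å, are about the same.

How far have these two bonds come? You need a scale for that, and here it is: the charges are IAO charges and the bond orders are of Wiberg's kind, in the IAO basis, at B3LYP-D3(BJ)/def2-SVP. The saddle point has C7-C6 with a bond order of 0.44 at the transition state and C4-C2 with a bond order of 0.46. The two breaking bonds have made 53% of their change in bond order on average. The calculation also gives a synchronicity of 0.99 at the transition state. C7-C6 and C4-C2 are about equally far along at the transition state. On the position of the saddle point along the path, the blind forecast that the transition state would be early does not hold: this is a central transition state. And the shape of the path? The path has a single stage, and along the path C7-C6 and C4-C2 change together.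

Now walk round the ring at the saddle point, where each bridgehead has two ring bonds for you to inspect. Around C7 you see C7-C1 with a bond order of 1.15 at the transition state and C7-C9 with a bond order of 1.20. Around C4 you see C10-C4 with a bond order of 1.17 and C4-C5 with a bond order of 1.21. The two ring bonds drawn double on the left show C1-C10 with a bond order of 1.48 and C5-C9 with a bond order of 1.66. The leaving pair of carbons shows C2-C6 with a bond order of 1.44.

What about the charges on that pair? You start from -0.23 e on C2 at the reactant end of the path and -0.24 e on C6. Next to those stand -0.27 e on C2 at the transition state and -0.26 e on C6.

That leaves the question of cost. Unless something else is named, an energy here is an electronic energy at ωB97M-V/def2-TZVP on geometries from B3LYP-D3(BJ)/def2-SVP in the gas phase, and a barrier is counted from the reactant at its lowest located minimum. The step as a whole has a reaction energy of 8.3 kcal/mol in electronic energy between the separate, relaxed molecules of the two sides at ωB97M-V/def2-TZVP//B3LYP-D3(BJ)/def2-SVP in the gas phase. At this level the step is uphill, so the forecaster's guess that it would be strongly exothermic does not hold. And how high is the saddle point? On the geometries optimised at B3LYP-D3(BJ)/def2-SVP, the saddle point's and those of the minima on both sides, the barrier in electronic energy above the reactant at its lowest located minimum in the gas phase comes to 31.2 kcal/mol at B3LYP-D3(BJ)/def2-SVP, 28.4 kcal/mol at B3LYP-D3(BJ)/def2-TZVP, 34.7 kcal/mol at M06-2X/def2-TZVP, 37.7 kcal/mol at PBE0-D3(BJ)/def2-SVP and 37.7 kcal/mol at ωB97M-V/def2-TZVP. The blind forecast of 36.0 kcal/mol for the barrier in electronic energy above the reactant at its lowest located minimum at ωB97M-V/def2-TZVP//B3LYP-D3(BJ)/def2-SVP in the gas phase came out 1.7 kcal/mol too low, which counts as a hit.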